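`C[C@@H](O)[C@@H:8]1[O:3][CH2:5]1`

A: Begin with the ring in which the bonds change. It has three members: C8, C5 and H5. The starting molecule is `C[C@@H](O)[C@@H:8]1[O:3][CH2:5]1`, an epoxide made of C8, O3 and C5, and C8 also carries the side chain with the hydroxyl group and the methyl group.

B: And where does it end?

A: At `C[C@@H](O)[CH2:8][O+:3]=[CH-:5]`. The epoxide ring is open there. O3 still links C8 and C5, O3 is drawn with a positive formal charge, and C5 with a negative one.

B: Then list the changes bond by bond.

A: H5 starts on C5. C5-H5 breaks. C8-H5 forms. C8-C5, the carbon-carbon edge of the epoxide, breaks. The hydrogen moves from one carbon to its neighbour while the link between these two carbons is given up.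

B: Three changes among three atoms. I see three questions. How high is the climb? Where on the path does the transition state lie? Do the three bonds change in one stage or in several?

A: We need conventions for that. For the energies, what follows is electronic energy at B3LYP-D3(BJ)/def2-SVP in the gas phase wherever nothing else is named, with each barrier counted from the minimum at the reactant end of the path. For the bonds, by bond order is meant the Wiberg bond order in the IAO basis, by charge the IAO charge.

B: Start at the reactant end. Where does H5 stand relative to its two carbons, and how long is the ring edge?

A: The calculation gives a point there: at 1% of the stretch of the path in which the bonds change the electronic energy at B3LYP-D3(BJ)/def2-SVP in the gas phase is 42.9 kcal/mol above the minimum at the reactant end of the path, with C8-H5 at 1.93 Å (bond order 0.02), C5-H5 at 1.10 Å (0.91), C8-C5 at 1.73 Å (0.90).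

B: Now the top. Look at H5 between C5 and C8, and at the distance between the carbons.

A: As for the place, the transition state comes at 56% of the stretch of the path in which the bonds change. At that spot the molecule looks like this: at 56% of the stretch of the path in which the bonds change the electronic energy at B3LYP-D3(BJ)/def2-SVP in the gas phase is 79.4 kcal/mol above the minimum at the reactant end of the path, with C8-H5 at 1.18 Å (bond order 0.66), C5-H5 at 1.55 Å (0.24), C8-C5 at 1.87 Å (0.38).

B: How does that place count against the progress of the bonds?

A: Judged by how far the bond changes have come, the transition state is late.

B: And the two bonds to H5, compared at that point?

A: The calculation finds that at the transition state, C5-H5 and C8-H5 are about equally far along. For the new bond and the ring edge, C8-H5 and C8-C5 are about equally far along at the transition state.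

B: That leaves the number of stages.

A: According to the calculation, the path has a single stage.

B: Put the height down as a barrier, then.

A: The calculation gives a 79.4 kcal/mol barrier in electronic energy above the minimum at the reactant end of the path at B3LYP-D3(BJ)/def2-SVP in the gas phase. On the same geometries the second treatment gives a 77.5 kcal/mol barrier in electronic energy above the minimum at the reactant end of the path at ωB97M-V/def2-TZVP//B3LYP-D3(BJ)/def2-SVP in the gas phase.

B: Last, the product end. What is left of the old bond to H5 and of the ring edge, and where does the energy stand?

A: The calculation shows that at 99% of the stretch of the path in which the bonds change the electronic energy at B3LYP-D3(BJ)/def2-SVP in the gas phase is 74.6 kcal/mol above the minimum at the reactant end of the path, with C8-H5 at 1.12 Å (bond order 0.90), C5-H5 at 1.99 Å (0.04), C8-C5 at 2.08 Å (0.14).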